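The forecaster thought of a ring-forming step on seeing the structures: `Br/[CH:2]=[CH:7]/[CH:4]=[CH:1]/CCC[CH:8]=[CH2:6]>>Br[C@@H:2]1[CH2:6][C@H:8]2CCC[C@@H:1]2[CH:4]=[CH:7]1`.

The step drawn here, read from left to right, is an intramolecular Diels-Alder reaction.

Read the drawing from the bromine end. C2 carries the bromine and is double-bonded to C7. C7 is joined to C4, and C4 is double-bonded to C1, which gives a conjugated stretch of four carbons with C2 and C1 as its ends. Three methylene groups lead from C1 to C8, and C8 is double-bonded to the terminal carbon C6. Two bonds form, C1-C8 and C2-C6. The new six-membered ring holds C1, C4, C7, C2, C6 and C8, and the tether closes a five-membered ring on C1 and C8. In the drawn product, C4-C7 rises to a double bond, while C1-C4, C7-C2 and C8-C6 each drop to a single bond.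

The forecaster reasoned that the short tether would force the C1-C8 contact and make that bond the more advanced one. It expected the large bromine on C2 to keep the C2-C6 contact open, and C2-C6 should then be noticeably the longer of the two. The forecaster argued that a plain terminal alkene would give the barrier no help. It expected a trans ring fusion to stretch the tether across the four carbons and to add to the barrier. The forecaster concluded that the transition state should be central, with both new bonds partly formed and still long.

Now the calculation, one contact at a time. The optimised saddle point has C1-C8 at 2.20 Å at the transition state. On this distance, the forecast of 2.18 Å for C1-C8 is 0.02 Å shorter than the calculated value and counts as a hit. Across the ring, at the carbon with the bromine, the calculation has C2-C6 at 2.26 Å. The forecast of 2.40 Å for C2-C6 is 0.14 Å longer than the calculated value and counts as a hit. For scale, the two new bonds in the finished rings come to C1-C8 at 1.53 Å at the product end of the path and C2-C6 at 1.53 Å.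

Distances are one measure of progress, and bond orders are another. Here, charges are IAO charges and bond orders are Wiberg bond orders in the IAO basis, at B3LYP-D3(BJ)/def2-SVP. The saddle point carries C1-C8 with a bond order of 0.35 at the transition state and C2-C6 with a bond order of 0.37. Along the four-carbon stretch the same structure shows C4-C7 with a bond order of 1.38, C1-C4 with a bond order of 1.47 and C7-C2 with a bond order of 1.48. On the alkene side the figure is C8-C6 with a bond order of 1.51. On average the two forming bonds stand at 36% of their change in bond order. The blind forecast that the transition state would be central does not hold: the transition state is early.

How do the two new bonds share the work? C2-C6 and C1-C8 are about equally far along at the transition state, and the pair shows a synchronicity of 0.99 at the transition state. Along the path C2-C6 and C1-C8 change together, and the path has a single stage. At the open end of the alkene the reactant has -0.31 e on C6 at the reactant end of the path, and the saddle point has -0.28 e on C6 at the transition state. At the carbon with the bromine the reactant has -0.20 e on C2 at the reactant end of the path, and the saddle point has -0.18 e on C2 at the transition state.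

That leaves the energies. From here on, energies are given in electronic energy with zero-point energy at PBE0-D3(BJ)/def2-TZVP//B3LYP-D3(BJ)/def2-SVP in the gas phase and a barrier is counted from the reactant at its lowest located minimum, unless something else is named. The whole step comes with a reaction energy of -36.0 kcal/mol between the reactant and the product, each at its lowest located minimum, in electronic energy with zero-point energy at PBE0-D3(BJ)/def2-TZVP//B3LYP-D3(BJ)/def2-SVP in the gas phase.

Does a surrounding medium touch the climb? At B3LYP-D3(BJ)/def2-SVP, in electronic energy, the SMD (solvation model based on density) continuum model of toluene in place of the gas phase moves the barrier, counted from the reactant at its lowest located minimum, by 0.1 kcal/mol: the two values count as about the same. At B3LYP-D3(BJ)/def2-SVP, in electronic energy, the SMD (solvation model based on density) continuum model of acetonitrile in place of the gas phase moves the barrier, counted from the reactant at its lowest located minimum, by 0.0 kcal/mol: the two values count as about the same.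

Now the height itself, from five methods on one set of geometries. The barrier in electronic energy with zero-point energy above the reactant at its lowest located minimum in the gas phase, always with the saddle point and the minima on both sides as optimised at B3LYP-D3(BJ)/def2-SVP, comes to 24.1 kcal/mol at B3LYP-D3(BJ)/def2-SVP, 26.7 kcal/mol at B3LYP-D3(BJ)/def2-TZVP, 25.7 kcal/mol at M06-2X/6-31G(d), 27.7 kcal/mol at ωB97X-D/def2-SVP and 23.5 kcal/mol at PBE0-D3(BJ)/def2-TZVP. The blind forecast of 28.0 kcal/mol for the barrier in electronic energy with zero-point energy above the reactant at its lowest located minimum at PBE0-D3(BJ)/def2-TZVP//B3LYP-D3(BJ)/def2-SVP in the gas phase lies 4.5 kcal/mol over the calculated value.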